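Groups at the reacting atoms, as drawn in `CCOC(=O)C(C)(C)[C:1]#[CH:9].C[S:4][OH:5]>>CCOC(=O)C(C)(C)[C:1](=[CH2:9])[S@:4](C)=[O:5]`: C9 is the alkyne end and carries one hydrogen, C1 carries a carbon with two methyl groups and the ethyl ester group, S4 carries a methyl group, and O5 carries H5. As drawn, from left to right, this step is a syn addition of a sulfenic acid to an alkyne over five centres, giving the vinyl sulfoxide. Two molecules stand on the left. The alkyne `[CH:9]#[C:1]C(C)(C)C(=O)OCC` is an ethyl ester, and the carbon next to its carbonyl group bears the two methyl groups and is bonded to C1. The sulfenic acid `C[S:4][OH:5]` is a sulfur atom with a methyl group on one side and a hydroxyl group on the other. One molecule stands on the right, the vinyl sulfoxide `[CH2:9]=[C:1]([S@:4](C)=[O:5])C(C)(C)C(=O)OCC`. New on the product side are C9-H5 and C1-S4; O5-H5 is gone. H5 passes from O5 to C9, and C9 is now a methylene end with two hydrogens. C9-C1 is drawn triple on the left and double on the right. C1 is bonded to C9, S4 and the carbon with the two methyl groups. S4 bears the methyl group, O5 and C1, with a defined configuration in the drawing. The sulfur-oxygen bond is drawn single on the left and double on the right. Reaction energies are differences between the separate, relaxed molecules of the two sides; both levels are run on one set of geometries, from B3LYP-D3(BJ)/def2-SVP; all energies are electronic energies in the gas phase. The reaction energy of this step is -29.8 kcal/mol at B3LYP-D3(BJ)/def2-SVP, -32.8 kcal/mol at B3LYP-D3(BJ)/def2-TZVP: a shift of -3.0 kcal/mol. Among the 289 steps counted for this class, the shift has a median of -5.9 kcal/mol, eight of ten from -6.6 kcal/mol to -4.5 kcal/mol; this step is among those counted and lies over that span. Given a further step of the class, the class's rule gives its reaction energy at B3LYP-D3(BJ)/def2-TZVP as the one at B3LYP-D3(BJ)/def2-SVP less 5.9 kcal/mol; the margin is 1.4 kcal/mol (how far the span above reaches from its median); the margin is on the shift between the two levels alone, not on how accurate either level is. For this step the rule yields -29.8 kcal/mol less 5.9 kcal/mol, that is -35.7 kcal/mol; the calculation at B3LYP-D3(BJ)/def2-TZVP has -32.8 kcal/mol; the difference, 2.9 kcal/mol, is outside the margin.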